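In `[CH:8]#[N+:6][CH2-:5].C/[N:2]=[CH:7]/CC(F)F>>C[N:2]1[CH2:5][N:6]=[CH:8][C@H:7]1CC(F)F`, the bonds to be made are C8-C7 and C5-N2, and the bond to be reduced is C7-N2, which drops to a single bond. As drawn, from left to right, this step is a 1,3-dipolar cycloaddition of a nitrile ylide to an imine. The nitrile ylide is `[CH:8]#[N+:6][CH2-:5]`, a chain of three heavy atoms: the terminal carbon C8 carrying one hydrogen, the central nitrogen N6 with a formal positive charge, and the methylene end C5 with a formal negative charge. The imine is `C/[N:2]=[CH:7]/CC(F)F`, with a methyl group on N2 and, on C7, one hydrogen and a difluoroethyl group, both fluorines standing on its outer carbon; the drawing places the methyl group and the difluoroethyl group on opposite sides of the double bond. The product is `C[N:2]1[CH2:5][N:6]=[CH:8][C@H:7]1CC(F)F`, one molecule with a ring of five atoms, two of them nitrogen. C8-C7 joins the terminal carbon of the ylide to the imine carbon, and C5-N2 joins the methylene end of the ylide to the imine nitrogen. The carbon-nitrogen triple bond of the ylide stands as a double bond on the product side. No bond between two atoms breaks outright. The product carries neither of the formal charges of the ylide. C7 is a stereocentre in the product, drawn with one defined configuration. Throughout this class two molecules become one; a reaction energy here is the product side's energy less the reactant side's, taken between the separate, relaxed molecules of the two sides; energies, geometries and harmonic frequencies alike come from B3LYP-D3(BJ)/def2-SVP, gas phase. This step's reaction energy is -61.4 kcal/mol in electronic energy and -54.9 kcal/mol with zero-point energy: a correction of +6.5 kcal/mol. Every vibration keeps some energy even at absolute zero, its zero-point energy; one molecule made from two has more vibrations than the two had together. Taking every class together, over 22,029 computed steps in which two molecules become one, none larger than 28 non-hydrogen atoms, the median of the corrections is +4.5 kcal/mol and four in five fall between +3.4 kcal/mol and +5.6 kcal/mol; without a class to go by, the estimate is the electronic reaction energy plus 4.5 kcal/mol, give or take 1.1 kcal/mol. That margin comes from the classes counted, most of them cycloadditions, and holds less often outside them. In this one class 45 steps are counted: median correction +5.9 kcal/mol, four fifths of them between +5.7 kcal/mol and +6.5 kcal/mol; this step lies at the upper end of that range. On a further step of the class the estimate of the reaction energy with zero-point energy is its electronic reaction energy plus 5.9 kcal/mol, give or take 0.6 kcal/mol (how far that range reaches from its median); both margins are on the correction between the two kinds of energy, neither on the level's own error. For this step the coarser estimate is -56.9 kcal/mol, the computed value -54.9 kcal/mol: 2.0 kcal/mol away, outside the coarser rule's margin of 1.1 kcal/mol. With the class known, -61.4 kcal/mol plus 5.9 kcal/mol comes to -55.5 kcal/mol, which leaves 0.6 kcal/mol to the computed -54.9 kcal/mol, inside the class's margin of 0.6 kcal/mol; here the class's rule comes nearer.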